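I begin with the drawing: `C1(C[C@@]2(CC(=O)N(C[CH2:5])C2=O)ON=1)CCC1CCNCC1.C(#N)[CH:7]=[CH2:6]>>N1=C(CCC2CCNCC2)C[C@]2(O1)CC(=O)N(C[CH2:5][CH2:6][CH:7]C#N)C2=O`. I take the groups around each reacting atom. C5 is a methylene end and carries the unpaired electron. A single methylene group links it to the ring nitrogen, and that nitrogen sits between two carbonyl groups. The spiro carbon stands four bonds from C5. Now the acrylonitrile. C6 is the bare methylene end of the alkene. C7 bears one hydrogen and the cyano group.

The change drawn is an attack of a carbon radical on an alkene that carries an acceptor group.

Next I write down the bond changes. C5-C6 forms. C6-C7 becomes a single bond. In the product, C7 holds the unpaired electron, right beside the cyano group. That gives me my questions. How far apart are C5 and C6 in the transition structure? How much has C6-C7 stretched there? What is the barrier? Where does the energy of the product lie?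

I take the geometry now. The computation finds C5-C6 of length 2.34 Å at the saddle, beside C6-C7 of length 1.35 Å in the transition structure. I need the alkene bond on both sides for comparison. Those two pictures show C6-C7 of length 1.33 Å at the path's reactant end and a C6-C7 distance of 1.49 Å at the path's product end. The new bond in the product measures a C5-C6 distance of 1.53 Å in the path's last minimum.

Now I turn to the energy. For this step, energies are gas-phase electronic energy, counted from the complex of both partners. Both energies and geometries are those of the neural network potential OrbMol v2. So I ask again how high the climb is. The step has a barrier of 4.9 kcal/mol. One question remains, the balance of the step. The answer is a -32.2 kcal/mol reaction energy, between the minima at either end. A single conformer and arrangement of the partners was followed, and a lower one is not ruled out. The potential was built to copy ωB97M-V in def2-TZVPD.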